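`O=C1CC[N+:2](=[CH2:1])[N-:5]1.N#CC[C:3]#[CH:7]>>N#CC[C:3]1=[CH:7][CH2:1][N:2]2CCC(=O)[N:5]21`

`O=C1CC[N+:2](=[CH2:1])[N-:5]1.COC(=O)C[C:3]#[CH:7]>>COC(=O)C[C:3]1=[CH:7][CH2:1][N:2]2CCC(=O)[N:5]21`

As drawn, from left to right, either reaction is a 1,3-dipolar cycloaddition of an azomethine imine to an alkyne.

The azomethine imine is the same in both reactions: a five-membered ring with two adjacent nitrogens and a ring carbonyl bonded to N5. N2 carries the positive charge and a double bond to the outer methylene carbon C1, while N5 carries the negative charge. The alkyne is terminal in both: C7 carries the hydrogen and C3 carries the substituent. The same two bonds form in the cyanomethyl member and in the (methoxycarbonyl)methyl member: C1-C7 and N5-C3. No bond is drawn as breaking. C1-N2, double in the azomethine imine, is single in the product, and C7-C3, triple in the alkyne, is double in the product. The charges on N2 and N5 are gone. The one change is the group on C3. In the cyanomethyl member it is a methylene carrying a cyano group, and in the (methoxycarbonyl)methyl member it is a methylene carrying a methyl ester. This group sits directly on C3, an atom that gains a bond to N5. Each product has two five-membered rings sharing the bond between the two nitrogens: the original ring and a new one made of C1, C7, C3, N5 and N2, with the group still on C3.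

The two barriers have one kind of zero: the separated molecules; every barrier below is an electronic energy in the gas phase; the energies at both levels rest on the geometries optimised at B3LYP-D3(BJ)/def2-SVP; at 1.0 kcal/mol or less a gap counts as too close to call.

At M06-2X/def2-TZVP, the cyanomethyl member has a barrier of 6.9 kcal/mol and the (methoxycarbonyl)methyl member one of 3.9 kcal/mol; the gap is 3.0 kcal/mol, and the lower barrier is the (methoxycarbonyl)methyl member's.

At ωB97M-V/def2-TZVP the calculation gives 6.0 kcal/mol for the cyanomethyl member and 3.1 kcal/mol for the (methoxycarbonyl)methyl member; between the two lies a gap of 2.9 kcal/mol, the (methoxycarbonyl)methyl member being the lower.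

Between M06-2X/def2-TZVP and ωB97M-V/def2-TZVP the two barriers move by -0.9 kcal/mol (the cyanomethyl member) and -0.8 kcal/mol (the (methoxycarbonyl)methyl member): the gap (the (methoxycarbonyl)methyl member's barrier less the cyanomethyl member's) goes from -3.0 kcal/mol to -2.9 kcal/mol and so moves by 0.1 kcal/mol.

With 79 pairs of 92 reactions of this class counted, the sizes of the moves have these medians: 0.9 kcal/mol for a barrier, 0.2 kcal/mol for a gap; for eight of ten gaps the move is 0.3 kcal/mol or less; counted over the 59 pairs whose gap is called at M06-2X/def2-TZVP: the same order at ωB97M-V/def2-TZVP in 59, the other order in none, too close to call in none; this pair is among those counted.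

If a further pair of this class is in question, carry the gap over from M06-2X/def2-TZVP to ωB97M-V/def2-TZVP unchanged and allow 0.3 kcal/mol, which covers eight cases of ten; against a gap's 0.2 kcal/mol, a barrier's own median move is 0.9 kcal/mol: twice as much or more; none of these numbers says how accurate either level is.

Here the gap moves by 0.1 kcal/mol and so lies within the 0.3 kcal/mol that eight of ten keep; and the order stands: the lower barrier is the (methoxycarbonyl)methyl member's at M06-2X/def2-TZVP and at ωB97M-V/def2-TZVP.

How often such an estimate holds was counted on some computed cases of the class; for further cases it may hold less often.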